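Reading `C[N:3](C)[C:1]CC(F)(F)F.C[SiH3:2]>>C[N:3](C)[C@H:1](CC(F)(F)F)[SiH2:2]C` from the left, a dimethylamino group sits through its nitrogen N3 on the carbon C1, and one methylene group away from C1 stands a trifluoromethyl group. This molecule is `C[N:3](C)[C:1]CC(F)(F)F`, and C1 is its carbene carbon: two bonds are drawn to it, one to N3 and one to the methylene carbon, and it carries no hydrogen. The other molecule on the left is methylsilane, `C[SiH3:2]`, with a methyl group and three hydrogens on the silicon Si2; one of these hydrogens is named H2.

The step drawn here, read from left to right, is an insertion of a singlet carbene into the Si-H bond of a hydrosilane.

On the right stands one molecule, `C[SiH2:2][C@@H:1](CC(F)(F)F)[N:3](C)C`. Two bonds are new there, C1-Si2 and C1-H2, and both end at the carbon C1. One bond is gone, Si2-H2. The hydrogen H2 is bonded to silicon on the left and to carbon on the right. C1 has two bonds as drawn on the left and four on the right, and its four neighbours in the product are the former H2, Si2, N3 and the methylene carbon, four different groups. The product is drawn with one defined configuration at C1. Neither side carries a formal charge.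

Each reaction energy is the difference between the separate, relaxed molecules of the two sides: what the product side has, less what the reactant side has; geometries, harmonic frequencies and energies are all computed at B3LYP-D3(BJ)/def2-SVP in the gas phase; the class is one in which two molecules become one. This step's reaction energy: -57.0 kcal/mol in electronic energy, -52.6 kcal/mol with zero-point energy; the correction is +4.4 kcal/mol. Every vibration keeps some energy even at absolute zero, its zero-point energy; one molecule made from two has more vibrations than the two had together. Over all 22,029 computed steps in which two molecules become one, whatever their class, none larger than 28 non-hydrogen atoms, +4.5 kcal/mol is the median correction, and from +3.4 kcal/mol to +5.6 kcal/mol lie four in five; a step of an unknown class can go by this: add 4.5 kcal/mol to its electronic reaction energy, give or take 1.1 kcal/mol. That margin comes from the classes counted, most of them cycloadditions, and holds less often outside them. Set apart as this class, 39 counted steps show a median correction of +5.0 kcal/mol, with +4.4 kcal/mol to +5.6 kcal/mol for four in five; this step's own correction lies at the lower end of that range. The class's rule gives a further step's reaction energy with zero-point energy as its electronic reaction energy plus 5.0 kcal/mol, give or take 0.6 kcal/mol (how far that range reaches from its median); what the margin covers is the correction's spread, not the error of a reaction energy. Here the rule by the count of molecules yields -52.5 kcal/mol and the calculation -52.6 kcal/mol: a gap of 0.1 kcal/mol, inside that rule's margin of 1.1 kcal/mol. The class's rule, worked likewise: -57.0 kcal/mol plus 5.0 kcal/mol gives -52.0 kcal/mol, 0.6 kcal/mol from the computed -52.6 kcal/mol, inside the class's margin of 0.6 kcal/mol; here the coarser rule comes nearer.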